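`c1ccc(C[n:1]2[n:2][n:3][c:5](-c3ccccc3)[n:7]2)cc1`

On the left of this drawing a benzyl group sits on N1 and a phenyl group on C5, and these are the two substituents on the ring: `c1ccc(C[n:1]2[n:2][n:3][c:5](-c3ccccc3)[n:7]2)cc1>>c1ccc(C[N-:1][N+:7]#[C:5]c2ccccc2)cc1.[N:2]#[N:3]`. As drawn, from left to right, this step is a loss of dinitrogen from a 2-substituted tetrazole to a nitrile imine.

The starting material, `c1ccc(C[n:1]2[n:2][n:3][c:5](-c3ccccc3)[n:7]2)cc1`, is a neutral molecule with no formal charges. Its central ring has five atoms, four of them nitrogen and one carbon. The connections in that ring run N1 to N2, N2 to N3, N3 to C5, C5 to N7 and N7 to N1. N1 carries the methylene end of the benzyl group, and C5 carries its phenyl group directly. N2, N3 and N7 have no substituent.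

Two bonds of the ring break, C5-N3 and N1-N2. Each of them joins one atom of the N2-N3 pair to the rest of the ring. The drawing shows no new connection on the product side: every pair of atoms bonded there is already bonded in the ring.

The product side has two molecules. One is dinitrogen, `[N:2]#[N:3]`, made of N2 and N3, drawn with a triple bond between them. The other is `[C:5](#[N+:7][N-:1]Cc1ccccc1)c1ccccc1`, an open chain. In it, N1 bears the benzyl group and a formal negative charge and is bonded to N7. N7 bears a formal positive charge and is drawn with a triple bond to C5, and C5 bears the phenyl group.

The energies are electronic, in the gas phase; by reaction energy is meant the difference between the separate, relaxed molecules of the two sides; the two levels differ in how the energy is computed, not in the structures: the geometries are those of B3LYP-D3(BJ)/def2-SVP. This step's reaction energy reads 25.0 kcal/mol at B3LYP/def2-SVP and 25.6 kcal/mol at B3LYP-D3(BJ)/def2-SVP; that is a shift of +0.6 kcal/mol. In this class, with 274 steps counted, the shift has a median of +3.6 kcal/mol, eight of ten from +2.9 kcal/mol to +4.3 kcal/mol; this step, one of those counted, lies under that span. Given a further step of the class, its reaction energy at B3LYP/def2-SVP plus 3.6 kcal/mol stands for the one at B3LYP-D3(BJ)/def2-SVP, usually to within 0.7 kcal/mol, that span's farthest reach from its median; that margin is on the change of level alone. For this step the rule yields 25.0 kcal/mol plus 3.6 kcal/mol, that is 28.6 kcal/mol, against 25.6 kcal/mol at B3LYP-D3(BJ)/def2-SVP; the two values lie 3.0 kcal/mol apart, outside the margin.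

How often such an estimate holds was counted on some computed cases of the class; for further cases it may hold less often.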